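What happens to the bonds in this step, and what margin should I keep on a further step of its kind?

Let us start with the drawing: `C[CH2:6][C@H:5](C=O)[N+:7](C)(C)[O-:4]>>C/[CH:6]=[CH:5]\C=O.C[N:7](C)[OH:4]`. C5 carries a formyl group, one hydrogen and N7. N7 bears two methyl groups and O4, with a formal positive charge on N7 and a formal negative charge on O4. C6, the neighbour of C5, carries a methyl group, H6 and a second hydrogen.

The step drawn here, read from left to right, is a Cope elimination.

The left side is one molecule, an amine oxide that also holds an aldehyde group. The right side holds an unsaturated aldehyde, drawn cis, and dimethylhydroxylamine. H6 passes from C6 to O4: H6-O4 is new, and H6-C6 is gone. C5-N7 is gone as well, and C6-C5 rises to a double bond. Both formal charges are absent on the right, where O4 is a hydroxyl oxygen on N7.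

By reaction energy is meant the difference between the separate, relaxed molecules of the two sides; all energies are electronic energies in the gas phase; the geometries come from B3LYP-D3(BJ)/def2-SVP and stay the same at both levels. This step's reaction energy reads -7.6 kcal/mol at B3LYP/def2-SVP and 0.3 kcal/mol at B3LYP-D3(BJ)/def2-SVP: a shift of +7.9 kcal/mol; the reaction energy's sign turns between the two levels. In this class, with 61 steps counted, the median shift is +8.2 kcal/mol and eight of ten fall between +6.5 kcal/mol and +10.3 kcal/mol; among those counted, this step lies inside that span. As to a further step of the class, the reaction energy at B3LYP-D3(BJ)/def2-SVP is estimated as the one at B3LYP/def2-SVP plus 8.2 kcal/mol; the margin is 2.1 kcal/mol, that span's farthest reach from its median; it is the shift's spread that the margin measures: how near either level comes to the true value is another matter. On this step: -7.6 kcal/mol plus 8.2 kcal/mol gives 0.6 kcal/mol, against 0.3 kcal/mol at B3LYP-D3(BJ)/def2-SVP, 0.3 kcal/mol away, inside the margin.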